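`C/[C:5](c1cccc(Cl)c1)=[S+:1]\[O-:8].FC(F)(F)[C:2]#[CH:4]>>C[C@:5]1(c2cccc(Cl)c2)[S:1][O:8][C:2](C(F)(F)F)=[CH:4]1`

`C/[C:5](C1OCCO1)=[S+:1]\[O-:8].FC(F)(F)[C:2]#[CH:4]>>C[C@@:5]1(C2OCCO2)[S:1][O:8][C:2](C(F)(F)F)=[CH:4]1`

Read from left to right, both reactions drawn here are of one class: each is a 1,3-dipolar cycloaddition of a sulfine (a thiocarbonyl oxide) to an alkyne.

Same in both: the alkyne partner and the reacting core of the sulfine. The alkyne is trifluoropropyne, `[CH:4]#[C:2]C(F)(F)F`, a terminal alkyne with a hydrogen on C4 and a trifluoromethyl group on C2. The sulfine has C5 double-bonded to S1, and S1 carries O8; as drawn, S1 has the formal plus charge and O8 the formal minus. C5 also holds a methyl group.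

Two new bonds form in both reactions: C5-C4 and O8-C2. Note the pairing: the alkyne carbon bearing hydrogen joins carbon C5, and the alkyne carbon bearing trifluoromethyl joins oxygen O8. C5-S1 drops to a single bond. The triple bond C4-C2 ends as a double bond. Nothing is drawn as breaking outright.

The one group that is changed stands directly on C5, an atom that gains a bond. In the 3-chlorophenyl member it is a benzene ring joined through one ring carbon, with chlorine meta to that carbon. In the 1,3-dioxolan-2-yl member it is a saturated five-membered ring of three carbons and two oxygens, joined through the carbon between the two oxygens.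

Each product is a neutral five-membered ring, running C5, S1, O8, C2, C4. C2 keeps the trifluoromethyl group, C4 keeps its hydrogen, and C5 is now a stereocentre holding the methyl group, the changed group, S1 and C4.

Both levels use one set of geometries, optimised at B3LYP-D3(BJ)/def2-SVP; gaps of 1.0 kcal/mol or less are left uncalled; the barriers are given in electronic energy, in the gas phase; either member's barrier starts from the separated molecules. At B3LYP-D3(BJ)/def2-SVP, the 3-chlorophenyl member has a barrier of 10.5 kcal/mol and the 1,3-dioxolan-2-yl member one of 10.7 kcal/mol: 0.2 kcal/mol apart, and so too close to call. For the 3-chlorophenyl member the barrier at ωB97M-V/def2-TZVP is 19.5 kcal/mol, for the 1,3-dioxolan-2-yl member it is 20.6 kcal/mol: the 3-chlorophenyl member has the lower barrier, by 1.1 kcal/mol. Going from B3LYP-D3(BJ)/def2-SVP to ωB97M-V/def2-TZVP, the barrier of the 3-chlorophenyl member moves by +9.0 kcal/mol, that of the 1,3-dioxolan-2-yl member by +9.9 kcal/mol; the gap between the two, counted as the 1,3-dioxolan-2-yl member's barrier less the 3-chlorophenyl member's, changes from +0.2 kcal/mol to +1.1 kcal/mol, by 0.9 kcal/mol. For the 562 pairs counted in this class, which 457 reactions make up, a barrier's move has a median size of 10.3 kcal/mol, a gap's move one of 0.5 kcal/mol, and eight of ten gaps move by no more than 1.1 kcal/mol; where the gap is called at B3LYP-D3(BJ)/def2-SVP, in 276 pairs, the order holds at ωB97M-V/def2-TZVP in 214, turns in none and is too close to call in 62; this pair is among those counted. With a further pair of the class in view, the gap at ωB97M-V/def2-TZVP is estimated as the gap at B3LYP-D3(BJ)/def2-SVP, plus or minus 1.1 kcal/mol in eight cases of ten; the barriers themselves move at least twice as far: 10.3 kcal/mol in the median against 0.5 kcal/mol; these numbers leave aside how near either level comes to the truth. Here the gap moves by 0.9 kcal/mol, which is within the allowance of 1.1 kcal/mol; and an order that cannot be called at B3LYP-D3(BJ)/def2-SVP is called at ωB97M-V/def2-TZVP: the lower barrier is the 3-chlorophenyl member's.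

How often such an estimate holds was counted on some computed cases of the class; for further cases it may hold less often.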